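`C=C/[CH:5]=[N+:9](\C)[CH2-:8].c1coc([C:6]#[CH:7])n1`

How do these two molecules join into one ring, and what does the path look like on the way there?

Let us begin with the ring of atoms in which the bonds change. It has five atoms: C5, N9 and C8 come from one partner, C6 and C7 from the other. The reaction as drawn is `C=C/[CH:5]=[N+:9](\C)[CH2-:8].c1coc([C:6]#[CH:7])n1>>C=C[C@@H:5]1[N:9](C)[CH2:8][C:6](c2ncco2)=[CH:7]1`. As drawn, from left to right, this step is a 1,3-dipolar cycloaddition of an azomethine ylide to an alkyne.

Now read the two partners atom by atom. In `C=C/[CH:5]=[N+:9](/[CH2-:8])C`, C5 carries a vinyl group and a hydrogen, and a double bond joins it to N9. N9 carries a methyl group and the formal positive charge. Its other neighbour, C8, is a methylene end with the formal negative charge. In `[CH:7]#[C:6]c1ncco1`, a triple bond joins C6 to C7. C7 carries a hydrogen, and C6 carries the oxazole ring.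

Two bonds form, C5-C7 and C8-C6. In the same step, C5-N9 drops to a single bond. Going round the drawn product, the ring runs C5, N9, C8, C6, C7 and back to C5, with a double bond between C6 and C7 and the formal charges gone. The vinyl group remains on C5, the methyl group on N9 and the oxazole ring on C6. Check each of these against the labelled structures yourself; every bond named from here on uses those labels.

The drawing stops there, and the energies along the path come from the calculation. Two conventions apply to everything that comes next. Unless something else is named, barriers are counted from the complex of the two partners and given in electronic energy, in the gas phase, at B3LYP-D3(BJ)/def2-SVP. And by bond order is meant the Wiberg bond order in the IAO basis.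

Look at C5 and C7, and at C8 and C6, on the climb. At 25% of the stretch of the path in which the bonds change, the electronic energy at B3LYP-D3(BJ)/def2-SVP in the gas phase is 3.7 kcal/mol above the complex of the two partners, with C5-C7 at 2.34 Å (bond order 0.24), C8-C6 at 2.54 Å (0.17).

How high is the barrier? The climb comes out as a barrier of 3.7 kcal/mol at B3LYP-D3(BJ)/def2-SVP in the gas phase, in electronic energy, above the complex of the two partners. Beside it stands a barrier of 3.5 kcal/mol at ωB97M-V/def2-TZVP//B3LYP-D3(BJ)/def2-SVP in the gas phase, in electronic energy, above the complex of the two partners.

Where does the transition state lie? 26% of the stretch of the path in which the bonds change lies before the transition state. Early or late is judged here by the bond orders: on average the two forming bonds have come 20% of their way at the transition state (early under 40%, late over 60%), which makes it early; the place on the way, in per cent of the stretch, is a second measure. The path has a single stage.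

Take C5-C7 and C8-C6 again, at a point beyond the transition state. At 77% of the stretch of the path in which the bonds change, the electronic energy at B3LYP-D3(BJ)/def2-SVP in the gas phase is 32.9 kcal/mol below the complex of the two partners, with C5-C7 at 1.74 Å (bond order 0.86), C8-C6 at 1.82 Å (0.80). The path goes on beyond the point at 77% of that stretch: the energy there is still 39.5 kcal/mol above the minimum at the product end of the path. The calculation gives the step a -72.4 kcal/mol reaction energy at B3LYP-D3(BJ)/def2-SVP in the gas phase, in electronic energy, between the minima at the two ends of the path.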